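`C=CC[N+:3](=[CH2:6])[O-:2].C[Se][CH:8]=[CH2:5]>>C=CC[N:3]1[CH2:6][CH2:5][C@H:8]([Se]C)[O:2]1`

`C=CC[N+:3](=[CH2:6])[O-:2].C1CC1[CH:8]=[CH2:5]>>C=CC[N:3]1[CH2:6][CH2:5][C@@H:8](C2CC2)[O:2]1`

Each of the two reactions drawn here, read from left to right, is a 1,3-dipolar cycloaddition of a nitrone to an alkene.

One change between the two drawings: the group on C8. The methylseleno member has a selenium atom there, with a methyl on the selenium; the cyclopropyl member has a three-membered carbon ring, joined to C8 through one ring carbon. This group sits directly on a reacting atom: C8 is one end of a new bond. Everything else is the same in both members. The nitrone is open-chain: N3 carries the formal plus charge, a double bond to the methylene carbon C6, a single bond to O2 with its formal minus charge, and an allyl group. The alkene partner has its double bond between C5 and C8, with C5 a bare methylene end. Two bonds form: C6-C5 and O2-C8. No bond is drawn as breaking; C6-N3 drops to a single bond, and C5-C8 drops to a single bond. The allyl group's own double bond stays as drawn. Each product is a neutral isoxazolidine, a saturated five-membered ring running N3, C6, C5, C8, O2 and back to N3, with the allyl group on N3 and the member's group on C8, next to O2 in the ring.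

Either member's barrier starts from the separated molecules; a gap is called only where it is larger than 1.0 kcal/mol; the energies at both levels rest on the geometries optimised at B3LYP-D3(BJ)/def2-SVP; electronic energy and the gas phase apply to every barrier here. The members are compared by their endo transition states, and the exo ones are left out.

At B3LYP-D3(BJ)/def2-SVP the calculation gives 5.1 kcal/mol for the methylseleno member and 7.4 kcal/mol for the cyclopropyl member; between the two lies a gap of 2.3 kcal/mol, the methylseleno member being the lower.

At ωB97M-V/def2-TZVP the barrier is 12.1 kcal/mol for the methylseleno member and 12.8 kcal/mol for the cyclopropyl member: 0.7 kcal/mol apart, and so too close to call.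

With the change of level the methylseleno member's barrier moves by +7.0 kcal/mol and the cyclopropyl member's by +5.4 kcal/mol: the gap (the cyclopropyl member's barrier less the methylseleno member's) goes from +2.3 kcal/mol to +0.7 kcal/mol and so moves by 1.6 kcal/mol.

For the 153 pairs counted in this class, which 197 reactions make up, 5.3 kcal/mol is the median size of a barrier's move and 0.6 kcal/mol that of a gap's; eight of ten gaps move by 1.2 kcal/mol or less; 94 of the pairs have a gap that is called at B3LYP-D3(BJ)/def2-SVP: at ωB97M-V/def2-TZVP the order is kept in 70 of these, turned round in none and too close to call in 24; this pair is among those counted.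

When a further pair of the class is taken up, the gap at B3LYP-D3(BJ)/def2-SVP stands for the gap at ωB97M-V/def2-TZVP, give or take 1.2 kcal/mol in eight cases of ten; the barriers themselves move at least twice as far: 5.3 kcal/mol in the median against 0.6 kcal/mol; the 1.2 kcal/mol comes from the spread of the gaps' moves and says nothing of the error of either level.

This pair's own move of the gap, 1.6 kcal/mol, lies beyond the 1.2 kcal/mol that covers eight cases of ten; and the order that is called at B3LYP-D3(BJ)/def2-SVP cannot be called at ωB97M-V/def2-TZVP.

How often such an estimate holds was counted on some computed cases of the class; for further cases it may hold less often.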